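The 2-chlorophenyl member is drawn as `C[SiH:1](C)[O:9]/[CH:5]=[CH:4]\[CH:7]=[N:6]\c1ccccc1Cl>>C[SiH:1](C)[N:6](c1ccccc1Cl)/[CH:7]=[CH:4]\[CH:5]=[O:9]`, and the cyclopropyl member as `C[SiH:1](C)[O:9]/[CH:5]=[CH:4]\[CH:7]=[N:6]\C1CC1>>C[SiH:1](C)[N:6](C1CC1)/[CH:7]=[CH:4]\[CH:5]=[O:9]`. Each of the two reactions drawn here, read from left to right, is a 1,5-shift of a silyl group from oxygen to nitrogen.

The single change between the two structures is the group on N6: in the 2-chlorophenyl member, a benzene ring with a chlorine on the carbon next to the point of attachment; in the cyclopropyl member, a three-membered carbon ring joined through one of its carbons. Everything else in the two drawings is the same. Each starting material combines a silyl enol ether and an imine in one short chain. A dimethylsilyl group, with two methyls and one hydrogen on Si1, is bonded to O9. O9 is on C5, C5 is double-bonded to C4, C4 is bonded to C7, and C7 is double-bonded to N6. In both reactions N6-Si1 forms and O9-Si1 breaks, which takes the silyl group from one end of this chain to the other. Along the chain, C5-O9 rises to a double bond, C4-C5 drops to a single bond, C7-C4 rises to a double bond, and N6-C7 drops to a single bond. The varied group sits directly on a reacting atom: N6 is the atom that gains the bond to silicon, and it keeps this group throughout. Each product is a silylated enamine, with Si1, C7 and the varied group all on N6, and with an aldehyde at C5.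

A gap is called only where it is larger than 1.0 kcal/mol; both members' barriers are counted from the reactant at its lowest located minimum; the energies at both levels rest on the geometries optimised at B3LYP-D3(BJ)/def2-SVP; the numbers compared are electronic energies in the gas phase. At M06-2X/def2-TZVP the barrier is 6.8 kcal/mol for the 2-chlorophenyl member and 9.7 kcal/mol for the cyclopropyl member, a gap of 2.9 kcal/mol with the 2-chlorophenyl member as the lower. For the 2-chlorophenyl member the barrier at ωB97M-V/def2-TZVP is 5.0 kcal/mol, for the cyclopropyl member it is 8.0 kcal/mol: the 2-chlorophenyl member has the lower barrier, by 3.0 kcal/mol. The change from M06-2X/def2-TZVP to ωB97M-V/def2-TZVP moves the 2-chlorophenyl member's barrier by -1.8 kcal/mol and the cyclopropyl member's by -1.7 kcal/mol; the gap between the two, counted as the cyclopropyl member's barrier less the 2-chlorophenyl member's, changes from +2.9 kcal/mol to +3.0 kcal/mol, by 0.1 kcal/mol. Across 72 counted pairs of 62 reactions in this class, a gap moves by 0.4 kcal/mol in the median where a barrier moves by 1.3 kcal/mol (sizes alone), and by 0.7 kcal/mol or less in eight pairs of ten; where the gap is called at M06-2X/def2-TZVP, in 51 pairs, the order holds at ωB97M-V/def2-TZVP in 50, turns in none and is too close to call in 1; this pair is among those counted. For a further pair of this class, carry the gap over from M06-2X/def2-TZVP to ωB97M-V/def2-TZVP unchanged and allow 0.7 kcal/mol, which covers eight cases of ten; a barrier by itself moves by 1.3 kcal/mol in the median, at least twice as far as a gap (0.4 kcal/mol); these numbers leave aside how near either level comes to the truth. For this pair the gap's move is 0.1 kcal/mol: within the 0.7 kcal/mol that covers eight cases of ten; the pair's order holds: the 2-chlorophenyl member has the lower barrier at M06-2X/def2-TZVP and at ωB97M-V/def2-TZVP.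

How often such an estimate holds was counted on some computed cases of the class; for further cases it may hold less often.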